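`C[C:10](=[O:2])[CH:3]=[C:5]=[O:7].C1CC1[C:6]#[CH:8]`

Two bonds have to be made, O2-C8 and C5-C6, and none has to be broken outright, although several change their drawn order in `C[C:10](=[O:2])[CH:3]=[C:5]=[O:7].C1CC1[C:6]#[CH:8]>>C[c:10]1[o:2][cH:8][c:6](C2CC2)[c:5](=[O:7])[cH:3]1`. As drawn, from left to right, this step is a [4+2] cycloaddition of an alpha-oxoketene with an alkyne to a 4H-pyran-4-one. In the alpha-oxoketene a chain runs from O2, doubly bonded to C10, through C3 to C5. C10 also carries the methyl group, and C5 is doubly bonded to both C3 and O7. In the alkyne, C6 carries the cyclopropyl ring and is triply bonded to C8, which carries a hydrogen. The new bonds tie the two ends of the chain of O2, C10, C3 and C5 to the two alkyne carbons: O2 goes to C8 and C5 goes to C6. The drawn product holds a six-membered ring with one oxygen atom in it. Round that ring the atoms run O2, C8, C6, C5, C3, C10. O7 stays outside the ring as the carbonyl oxygen on C5, the methyl group stays on C10, and the cyclopropyl ring stays on C6. In the drawing, O2-C10 drops to a single bond, C3-C5 drops to a single bond, and C10-C3 rises to a double bond. C8-C6, triple in the alkyne, is drawn double in the ring.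

Barriers are counted from the complex of the two partners; unless something else is named they are given in electronic energy, in the gas phase, at B3LYP-D3(BJ)/def2-SVP. The bond orders are of Wiberg's kind, in the IAO basis and the charges are IAO charges. The atoms to look at are the two pairs of the new bonds, O2 with C8 and C5 with C6. At 2% of the stretch of the path in which the bonds change the electronic energy at B3LYP-D3(BJ)/def2-SVP in the gas phase is 16.0 kcal/mol above the complex of the two partners, with O2-C8 at 2.40 Å (bond order 0.05), C5-C6 at 2.57 Å (0.07). Where does the transition state lie? The transition state comes at 35% of the stretch of the path in which the bonds change. How high does it stand? The calculation finds a barrier in electronic energy above the complex of the two partners at B3LYP-D3(BJ)/def2-SVP in the gas phase that comes to 21.9 kcal/mol, and beside it a barrier in electronic energy above the complex of the two partners at ωB97M-V/def2-TZVP//B3LYP-D3(BJ)/def2-SVP in the gas phase that comes to 28.3 kcal/mol. How far have the two forming bonds changed at that point? The two forming bonds have made 23% of their change in bond order at the transition state, on average: by that measure (under 40% early, over 60% late) it is early; where it lies on the way, in per cent of the stretch, is another measure. Along the path the bonds change in one stage. Then the eye returns to O2-C8 and C5-C6. At 73% of the stretch of the path in which the bonds change the electronic energy at B3LYP-D3(BJ)/def2-SVP in the gas phase is 3.5 kcal/mol below the complex of the two partners, with O2-C8 at 1.81 Å (bond order 0.74), C5-C6 at 1.71 Å (0.82). At 73% of that stretch the path is not yet at its end: the energy there lies 53.5 kcal/mol above the minimum at the product end of the path. The step as drawn has a reaction energy in electronic energy between the minima at the two ends of the path at B3LYP-D3(BJ)/def2-SVP in the gas phase that comes to -57.0 kcal/mol.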